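The forecaster could see the two structures, the bonds that change, the level and the medium. It could see no number of the calculation: neither the height of the barrier, nor the length of the forming bond at the transition state, nor the look of that structure.

The reactant is `[OH+]=C([CH:3]=[CH2:4])[C:1](C(F)(F)F)=[CH2:6]`, a protonated carbonyl group whose carbon carries two arms. One arm is the vinyl group made of C3 and C4. The other arm begins at C1, which bears the trifluoromethyl group and is doubly bonded to the methylene end C6. The open chain therefore runs from C4 through C3, the carbonyl carbon and C1 to C6.

The product is `OC1=[C:1](C(F)(F)F)[CH2:6][CH2:4][CH+:3]1`, and it contains a five-membered ring. Its hydroxy group stands on the former carbonyl carbon, and the drawn positive charge stands on C3. One new bond forms, C4-C6, and no bond breaks. C4-C3 drops to a single bond, C1-C6 drops to a single bond, the carbon-oxygen bond drops to a single bond, and the bond from C1 to the former carbonyl carbon rises to a double bond.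

The forecaster reasoned that the open chain would close its two ends, C4 and C6, in an electrocyclic ring closure. The forecaster reasoned that conjugation of C1 with the charged carbonyl carbon would make the trifluoromethyl group push the open reactant up in energy. The forecaster argued that the closed form should suffer as well, since part of the positive charge would sit next to that group. The forecaster expected the reactant to be pushed up by more than the transition state. That transition state should already spread its charge over the hydroxy-bearing carbon, the forecaster argued, but this mistakes the direction: ring closure moves positive charge away from that carbon and onto C1 and C3. The hydroxy group was expected to support the cationic system along the whole path. The forecaster concluded that the barrier should sit slightly beneath the range of such cationic cyclizations.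

For the geometry, the forecaster pictured the two ends meeting through a helical arrangement with a partial sigma bond. The forecaster expected a C4-C6 distance short of a nonbonded contact and still clearly beyond the final single bond. The forecaster reasoned that bond formation would stand midway, with charge shared across both sides of the chain. The forecaster concluded that the transition state would be central.

Three questions now go to the calculation: how high the climb is, how long the forming bond is, and what the transition state looks like. What follows is electronic energy at ωB97M-V/def2-TZVP on geometries from B3LYP-D3(BJ)/def2-SVP in the gas phase wherever nothing else is named, with each barrier counted from the reactant at its lowest located minimum. The path runs in one stage, and the transition state has a single imaginary frequency of 456i cm-1.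

How high is the climb to that structure? With the saddle point and the minima on both sides kept as optimised at B3LYP-D3(BJ)/def2-SVP, the barrier in electronic energy above the reactant at its lowest located minimum in the gas phase comes to 21.1 kcal/mol at B3LYP-D3(BJ)/def2-SVP, 21.7 kcal/mol at B3LYP/6-31G(d), 20.4 kcal/mol at B3LYP-D3(BJ)/def2-TZVP, 20.8 kcal/mol at M06-2X/def2-TZVP and 20.3 kcal/mol at ωB97M-V/def2-TZVP. The blind forecast of 16.0 kcal/mol for the barrier in electronic energy above the reactant at its lowest located minimum at ωB97M-V/def2-TZVP//B3LYP-D3(BJ)/def2-SVP in the gas phase was 4.3 kcal/mol too low.

A continuum around the species is the next question for the same climb. Going from the gas phase to the SMD (solvation model based on density) continuum model of toluene at B3LYP-D3(BJ)/def2-SVP, in electronic energy, lowers the barrier, counted from the reactant at its lowest located minimum, by 3.0 kcal/mol. Going from the gas phase to the SMD (solvation model based on density) continuum model of acetonitrile at B3LYP-D3(BJ)/def2-SVP, in electronic energy, lowers the barrier, counted from the reactant at its lowest located minimum, by 5.2 kcal/mol.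

The energy balance of the whole step comes next. The ring closure has a reaction energy of -2.5 kcal/mol in electronic energy between the separate, relaxed molecules of the two sides at ωB97M-V/def2-TZVP//B3LYP-D3(BJ)/def2-SVP in the gas phase.

The new bond is the next subject. Along the path the calculation has C4-C6 measuring 1.53 Å at the product end of the path and C4-C6 measuring 2.08 Å at the transition state. The forecast of 2.15 Å for C4-C6 was 0.07 Å too long, which counts as a hit.

What remains is the electronic picture of the saddle point. The charges are IAO charges and the bond orders are of Wiberg's kind, in the IAO basis, at B3LYP-D3(BJ)/def2-SVP. The two carbons joined by the new bond carry C4 with a charge of -0.13 e at the reactant end of the path and C6 with a charge of -0.14 e. The same two carbons then show C4 with a charge of -0.17 e at the transition state and C6 with a charge of -0.17 e. Three of the bonds that carry the change are C4-C6 with a bond order of 0.45, C4-C3 with a bond order of 1.45 and C1-C6 with a bond order of 1.41. C4-C6 has made 44% of its change in bond order. On the overall look of the structure, the blind forecast that the transition state would be central holds: the transition state is central.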